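A four-membered ring of reacting atoms: that was the forecaster's first thought, and the forecaster reasoned that such a reorganisation should cost a good deal. I want to follow that thought before I look at any number.

I start with what is drawn. The reactant is `[H]/N=[CH:8]\[CH:7](NC)[CH2:3][O:6]N`. C7 carries the methylamino group. On one side of C7 sits the imine carbon C8, on the other the methylene carbon C3. C3 is bonded to O6, and O6 bears an amino group. The products are `CN[CH:7]=[CH2:3]` and `[H]/N=[CH:8]\[O:6]N`. So I can read off the changes. C7-C8 breaks. C3-O6 breaks. C8-O6 forms. C7-C3 rises to a double bond. The oxygen leaves one carbon and ends on the other, and the skeleton splits into two molecules.

Now the forecaster's reasoning. The forecaster argued that the substituents should open a polarised route. It reasoned that the lone pair of the methylamino group could push into the growing double bond and so help O6 to depart. The forecaster pictured C8 as the carbon that would accept this oxygen. The forecaster thought that the amino group on O6 would ease the cleavage at C3. The forecaster concluded that the barrier should lie below that of a purely covalent four-centre process, yet it expected the barrier to remain a demanding one.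

On geometry, the forecaster reasoned that cleavage at C7 and bond formation at C8 would have to advance jointly, since the push from the amine should reach the imine. It expected the carbon-carbon bond to be stretched considerably, and it expected the new carbon-oxygen contact to be of about that length. The forecaster judged both sides to be closed-shell neutral molecules of comparable stability, so it expected a saddle point near the middle of the path.

I commit to that account and move to the calculation. Geometry comes before energy.

I take the new bond. The optimised saddle point has C8-O6 measuring 1.76 Å at the transition state. On this distance, the forecast of 1.95 Å for C8-O6 was 0.19 Å too long.

Next the carbon-carbon bond. It starts with C7-C8 measuring 1.52 Å at the reactant end of the path. At the top of the path I find C7-C8 measuring 1.93 Å at the transition state. The forecast of 2.05 Å for C7-C8 was 0.12 Å too long, which counts as a hit.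

The third bond of the ring needs a look as well. The computed structure shows C3-O6 measuring 1.91 Å.

Now I need an energy, and a convention for it: unless something else is named, an energy here is an electronic energy at ωB97M-V/def2-TZVP on geometries from B3LYP-D3(BJ)/def2-SVP in the gas phase, and a barrier is counted from the minimum at the reactant end of the path. The climb out of the reactant is a barrier in electronic energy above the minimum at the reactant end of the path at ωB97M-V/def2-TZVP//B3LYP-D3(BJ)/def2-SVP in the gas phase that comes to 76.0 kcal/mol. Set against this value, the blind forecast of 40.0 kcal/mol for the barrier in electronic energy above the minimum at the reactant end of the path at ωB97M-V/def2-TZVP//B3LYP-D3(BJ)/def2-SVP in the gas phase was 36.0 kcal/mol too low. The other end of the path gives a -7.0 kcal/mol reaction energy in electronic energy between the minima at the two ends of the path at ωB97M-V/def2-TZVP//B3LYP-D3(BJ)/def2-SVP in the gas phase.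

How far have the bonds come at the top? One word on definitions: bond orders are Wiberg bond orders in the IAO basis and charges are IAO charges, at B3LYP-D3(BJ)/def2-SVP. For the forming bond, C8-O6 has made 47% of its change in bond order at the transition state. For the skeleton bond, C7-C8 has made 49% of its change in bond order. For the departing oxygen, C3-O6 has made 56% of its change in bond order. I note too that on average the three forming and breaking bonds stand at 51% of their change in bond order. The calculation also yields a synchronicity of 0.95 at the transition state. Where does the saddle point sit, then? As to its place on the path, the blind forecast that the transition state would be central holds: the transition state is central.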